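`CO[C:5]1=[CH:1][CH:2]=[CH:6][C@@H:3]1[SiH3:8]>>CO[C:5]1([SiH3:8])[CH:1]=[CH:2][CH:6]=[CH:3]1`

`N#Cc1ccc([C:5]2=[CH:1][CH:2]=[CH:6][C@@H:3]2[SiH3:8])cc1>>N#Cc1ccc([C:5]2([SiH3:8])[CH:1]=[CH:2][CH:6]=[CH:3]2)cc1`

One class holds both reactions shown: taken from left to right as drawn, either one is a [1,5]-sigmatropic shift of a silyl group around a cyclopentadiene ring.

The single change between the two structures is the group on C5: a methoxy group in the methoxy member, a 4-cyanophenyl group in the 4-cyanophenyl member. On the left-hand side of each reaction stands a cyclopentadiene whose ring runs C5, C1, C2, C6, C3 and closes back on C5. There C5 carries the varied group and a double bond to C1, C2 is double-bonded to C6, and C3 is the saturated ring carbon, bearing one hydrogen and the silyl group through Si8. On the right-hand side stands the isomer in which C5 is the saturated ring carbon, bearing the varied group and the silyl group, and C3 bears one hydrogen. In both reactions Si8-C5 forms and Si8-C3 breaks. C5-C1 drops to a single bond and C2-C6 drops to a single bond; C1-C2 rises to a double bond and C3-C6 rises to a double bond. The varied group thus sits on an atom whose bonds change, on both sides: on the left next to C3, on the right on the carbon that holds Si8. In the methoxy member its oxygen is bonded to C5; in the 4-cyanophenyl member a phenyl ring carbon is bonded to C5, with the cyano group para to that carbon.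

Lower means further towards the negative; at 1.0 kcal/mol or less apart, two reaction energies are too close to call; either member's reaction energy is a difference between the reactant and the product, each at its lowest located minimum: right-hand side less left-hand side; the reaction energies compared are electronic ones, for the gas phase; the same structures, those optimised at B3LYP-D3(BJ)/def2-SVP, are used at both levels.

For the reaction energy at B3LYP-D3(BJ)/def2-SVP the calculation returns 14.8 kcal/mol for the methoxy member and 7.9 kcal/mol for the 4-cyanophenyl member, so that the 4-cyanophenyl member lies 6.9 kcal/mol lower.

At ωB97M-V/def2-TZVP the methoxy member shows a reaction energy of 14.1 kcal/mol, the 4-cyanophenyl member one of 5.4 kcal/mol: the 4-cyanophenyl member is lower in reaction energy by 8.7 kcal/mol.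

Run the 4-cyanophenyl member's reaction forwards and the methoxy member's backwards, on paper: the energy of that exchange is the 4-cyanophenyl member's reaction energy less the methoxy member's.

The step from B3LYP-D3(BJ)/def2-SVP to ωB97M-V/def2-TZVP changes the reaction energy of the methoxy member by -0.7 kcal/mol and that of the 4-cyanophenyl member by -2.5 kcal/mol; the difference reads -6.9 kcal/mol at B3LYP-D3(BJ)/def2-SVP and -8.7 kcal/mol at ωB97M-V/def2-TZVP and so changes by 1.8 kcal/mol.

In this class, where 132 pairs of 107 reactions are counted, by size, reaction energies shift by 0.9 kcal/mol in the median and differences change by 0.9 kcal/mol; eight in ten differences change by no more than 1.6 kcal/mol; for the 112 pairs that can be ranked at B3LYP-D3(BJ)/def2-SVP, the ranking at ωB97M-V/def2-TZVP is the same in 106, reversed in none and too close to call in 6; this pair was itself counted.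

In the case of one more pair from this class, no correction is applied: the difference at B3LYP-D3(BJ)/def2-SVP is taken over at ωB97M-V/def2-TZVP, and eight times out of ten that misses by 1.6 kcal/mol or less; the ranking is kept in 106 of 112 ranked pairs; for a single reaction energy the median shift, 0.9 kcal/mol, is not above the 0.9 kcal/mol by which a difference changes; the accuracy of either level is not what these counts test.

This pair's own difference changes by 1.8 kcal/mol between the two settings, outside the rule's 1.6 kcal/mol; the 4-cyanophenyl member stays the lower member, at B3LYP-D3(BJ)/def2-SVP and at ωB97M-V/def2-TZVP.

How often such an estimate holds was counted on some computed cases of the class; for further cases it may hold less often.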